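In `O=[C:5]=[C:1](Oc1ccccc1)/[CH:4]=[CH:9]\[CH:7]=[CH2:8]>>O=[C:5]1[CH2:8][CH:7]=[CH:9][CH:4]=[C:1]1Oc1ccccc1`, is C5-C8 the one bond that has to be made, and which bonds are broken?

The step drawn here, read from left to right, is a six-electron ring closure of a dienylketene to a cyclohexa-2,4-dienone.

Yes, C5-C8 is the one new bond, and it joins the two ends of the chain. No pair of atoms comes apart in this step. What changes elsewhere is the order of bonds along the chain: C5-C1, C4-C9 and C7-C8 each drop to a single bond, while C1-C4 and C9-C7 each rise to a double bond.

Take the left-hand molecule. It is an open chain of six carbons, running C5, C1, C4, C9, C7, C8. C5 is the central carbon of the ketene, with one double bond to its oxygen and another to C1. C1 carries the phenoxy group, joined through its oxygen. C8 is a methylene end, and the double bond at C4-C9 is drawn cis, with C1 and C7 on the same side of it.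

The right-hand molecule is a six-membered ring of those same carbons. C5 is now a ketone carbon with single bonds to C8 and C1, C8 is a ring methylene between C5 and C7, and the phenoxy group stands on C1, next to the ketone carbon.

The energies are electronic, in the gas phase; each reaction energy is taken between the reactant and the product, each at its lowest located minimum; only the level of the energy changes: the geometries are those of B3LYP-D3(BJ)/def2-SVP.

From M06-2X/def2-TZVP to ωB97M-V/def2-TZVP this step's reaction energy goes from -35.1 kcal/mol to -36.6 kcal/mol; the shift is -1.5 kcal/mol.

For this class (127 counted steps), the shift has its median at -2.3 kcal/mol; -3.1 kcal/mol to -1.8 kcal/mol holds eight of ten; this step, one of those counted, lies over that span.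

For a further step of this class, take 2.3 kcal/mol off the value at M06-2X/def2-TZVP, and the result estimates its reaction energy at ωB97M-V/def2-TZVP; the margin is 0.8 kcal/mol (how far the span above reaches from its median); it is the shift's spread that the margin measures: how near either level comes to the true value is another matter.

For this step the rule yields -35.1 kcal/mol less 2.3 kcal/mol, that is -37.4 kcal/mol, against -36.6 kcal/mol at ωB97M-V/def2-TZVP; the difference, 0.8 kcal/mol, is inside the margin; a step beyond the span's end nearer the median can still lie inside the margin, which is the span's longer side.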